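Let us take this slowly and begin at the reactant end of the path, where the board holds two separate molecules and every bond stands as drawn. The whole change, with the reacting atoms labelled, is `[CH2:6]=[S+:1][O-:3].C[C:4]#[C:8]CC#N>>C[C:4]1=[C:8](CC#N)[CH2:6][S:1][O:3]1`. As drawn, from left to right, this step is a 1,3-dipolar cycloaddition of a sulfine (a thiocarbonyl oxide) to an alkyne.

We go through the left-hand side atom by atom. In the sulfine `[CH2:6]=[S+:1][O-:3]`, C6 is a methylene end joined by a double bond to S1. S1 carries a formal positive charge and is bonded to O3, which carries a formal negative charge. The alkyne `C[C:4]#[C:8]CC#N` has a triple bond between C4 and C8. C4 bears a methyl group, and C8 bears a methylene that carries the cyano group.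

Now we turn to the right-hand side, `C[C:4]1=[C:8](CC#N)[CH2:6][S:1][O:3]1`. C6 is bonded to C8, O3 is bonded to C4, and the chain S1, O3, C4, C8, C6 closes on itself, so the product carries a ring of five atoms. Both formal charges are gone from the drawing. Two bonds form, C6-C8 and O3-C4, and each runs from an end of the sulfine to a carbon of the alkyne. C6-S1 drops to a single bond. C8-C4 is triple on the left and double on the right.

We need our terms fixed on the board. By bond order is meant the Wiberg bond order in the IAO basis. What follows is electronic energy at B3LYP-D3(BJ)/def2-SVP in the gas phase, with each barrier counted from the complex of the two partners, wherever nothing else is named. The path runs in one stage.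

We keep our eyes on the pair C6 and C8 and on the pair O3 and C4. 26% into the stretch of the path in which the bonds change, the electronic energy at B3LYP-D3(BJ)/def2-SVP in the gas phase stands at 20.5 kcal/mol above the complex of the two partners; C6-C8 is 2.27 Å long (bond order 0.25), O3-C4 is 2.34 Å long (0.18).

Where does the transition state lie? 34% of the stretch of the path in which the bonds change lies before the transition state. The two forming bonds have made 30% of their change in bond order at the transition state, on average: by that measure (under 40% early, over 60% late) it is early; where it lies on the way, in per cent of the stretch, is another measure.

How high is that transition state? The calculation finds a barrier of 21.4 kcal/mol at B3LYP-D3(BJ)/def2-SVP in the gas phase, in electronic energy, above the complex of the two partners. Beside it stands a barrier of 28.1 kcal/mol at ωB97M-V/def2-TZVP//B3LYP-D3(BJ)/def2-SVP in the gas phase, in electronic energy, above the complex of the two partners.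

What lengths do C6-C8 and O3-C4 reach on the far side of the transition state? 75% into the stretch of the path in which the bonds change, the electronic energy at B3LYP-D3(BJ)/def2-SVP in the gas phase stands at 10.7 kcal/mol below the complex of the two partners; C6-C8 is 1.62 Å long (bond order 0.93), O3-C4 is 1.83 Å long (0.74). From the point at 75% of that stretch the energy has 45.7 kcal/mol yet to fall to the minimum at the product end of the path. The step as a whole has a reaction energy of -56.4 kcal/mol at B3LYP-D3(BJ)/def2-SVP in the gas phase, in electronic energy, between the minima at the two ends of the path. A basis as small as def2-SVP describes oxidised sulfur poorly. On the same geometries the more reliable ωB97M-V/def2-TZVP gives this step a reaction energy of -47.6 kcal/mol.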